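`C[N+:6](=[CH2:8])[N-:7]C(=O)c1ccccc1.CS[C:5]#[CH:3]>>CS[C:5]1=[CH:3][N:7](C(=O)c2ccccc2)[N:6](C)[CH2:8]1`

`C[N+:6](=[CH2:8])[N-:7]C(=O)c1ccccc1.C[C:5]#[CH:3]>>C[N:6]1[CH2:8][C:5](C)=[CH:3][N:7]1C(=O)c1ccccc1`

As drawn, from left to right, either reaction is a 1,3-dipolar cycloaddition of an azomethine imine to an alkyne.

One change separates the two structures: the group on C5 of the alkyne, methylthio in the methylthio member and methyl in the methyl member. The methylthio member joins C5 to sulfur; the methyl member joins C5 to a carbon. Everything else is shared.

The azomethine imine is the same molecule in both members. Its methylene end, C8, is double-bonded to N6, which carries a methyl group and a formal positive charge. N6 is bonded to N7, which carries a benzoyl group and a formal negative charge. The alkyne is terminal: C3 bears a hydrogen, C5 bears the varied group, and C5-C3 is a triple bond.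

Two bonds form in each member: C8-C5 and N7-C3. No bond breaks as drawn. C8-N6 drops to a single bond, and C5-C3 drops to a double bond. The two formal charges are gone in the drawn products.

The varied group stands directly on a reacting atom: C5 takes the new bond to C8 and keeps its group.

Each product holds a five-membered ring with two neighbouring nitrogens and one carbon-carbon double bond. Going round, the ring runs C5, C3, N7, N6, C8 and back to C5. The benzoyl group stays on N7, the methyl group stays on N6, and C3 keeps its hydrogen.

The zero of both barriers is the separated molecules; both kinds of energy are computed on one set of geometries, optimised at B3LYP-D3(BJ)/def2-SVP, with the harmonic frequencies from there; no lower barrier is named where the two lie within 1.0 kcal/mol; the level and the medium stay the same throughout: B3LYP-D3(BJ)/def2-SVP, in the gas phase; a free energy here means 298.15 K and an ideal gas at 1 atm for every molecule; two freely moving molecules have become one body at the saddle point, which trades translation and rotation for vibration, and the free energy counts this trade where the electronic energy does not.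

In electronic energy the calculation gives 4.9 kcal/mol for the methylthio member and 10.0 kcal/mol for the methyl member; between the two lies a gap of 5.1 kcal/mol, the methylthio member being the lower.

In free energy, the methylthio member has a barrier of 18.4 kcal/mol and the methyl member one of 22.6 kcal/mol; between the two lies a gap of 4.2 kcal/mol, the methylthio member being the lower.

Between electronic energy and free energy the two barriers move by +13.5 kcal/mol (the methylthio member) and +12.6 kcal/mol (the methyl member); the gap between the two, counted as the methyl member's barrier less the methylthio member's, changes from +5.1 kcal/mol to +4.2 kcal/mol, by 0.9 kcal/mol.

Among 147 counted pairs that 168 reactions of the class form, by size, the median move is 13.7 kcal/mol for a barrier and 0.6 kcal/mol for a gap, and eight gaps of ten move by 1.0 kcal/mol or less; of the 103 pairs with a called gap in electronic energy the order is the same in free energy for 92, the other way round for none and too close to call for 11; this pair is one of those counted.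

Should a further pair of this class come up, the gap in electronic energy carries over to free energy as it is, within 1.0 kcal/mol in eight cases of ten; against a gap's 0.6 kcal/mol, a barrier's own median move is 13.7 kcal/mol: twice as much or more; none of these numbers says how accurate the harmonic treatment is.

With 0.9 kcal/mol, the move of this pair's gap lies within the allowance of 1.0 kcal/mol; the pair's order holds: the methylthio member has the lower barrier in electronic energy and in free energy.

How often such an estimate holds was counted on some computed cases of the class; for further cases it may hold less often.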